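In the step `C=[CH:8][CH2:7][C:4](=[O:3])[NH:1]N>>[O:3]=[C:4]=[CH2:7].C=[CH:8][NH:1]N`, the carbonyl carbon C4 of the reactant bears the oxygen O3, the nitrogen N1 and the methylene carbon C7. N1 carries a second nitrogen, and C7 is bonded to C8, the inner carbon of a terminal vinyl group. Across the arrow, N1-C8 forms, C7-C8 breaks and N1-C4 breaks. C7-C4 rises to a double bond, and C4, C7 and O3 leave as ketene. The vinyl group passes from C7 to N1, and two molecules result. At the saddle point, four of the five labelled atoms form a ring, and a bond that changes only in its computed order, C4-O3, lies outside it.

The saddle point and the minima on both sides were optimised at B3LYP-D3(BJ)/def2-SVP in gas phase; every other level named below is a single point on those structures. How high is the barrier of this step, what is its reaction energy, and how far does each number differ from level to level? What follows is electronic energy at B3LYP-D3(BJ)/def2-SVP in the gas phase wherever nothing else is named, with each barrier counted from the minimum at the reactant end of the path. The saddle point stands at an 84.2 kcal/mol barrier in electronic energy above the minimum at the reactant end of the path at B3LYP-D3(BJ)/def2-SVP in the gas phase. Across the whole step, the calculation finds a 34.4 kcal/mol reaction energy in electronic energy between the minima at the two ends of the path at B3LYP-D3(BJ)/def2-SVP in the gas phase.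

The first single point keeps the basis set of the geometries. This single point yields an 85.5 kcal/mol barrier in electronic energy above the minimum at the reactant end of the path at B3LYP/def2-SVP//B3LYP-D3(BJ)/def2-SVP in the gas phase. Its companion for the whole step is a 33.7 kcal/mol reaction energy in electronic energy between the minima at the two ends of the path at B3LYP/def2-SVP//B3LYP-D3(BJ)/def2-SVP in the gas phase. Set against B3LYP-D3(BJ)/def2-SVP, B3LYP/def2-SVP//B3LYP-D3(BJ)/def2-SVP raises the barrier, counted from the minimum at the reactant end of the path, by 1.3 kcal/mol, both in electronic energy in the gas phase.

The next single point changes both the functional and the basis set of the geometries. Here the saddle point comes out with an 85.3 kcal/mol barrier in electronic energy above the minimum at the reactant end of the path at M06-2X/def2-TZVP//B3LYP-D3(BJ)/def2-SVP in the gas phase. The whole step comes out with a 33.6 kcal/mol reaction energy in electronic energy between the minima at the two ends of the path at M06-2X/def2-TZVP//B3LYP-D3(BJ)/def2-SVP in the gas phase. Set against B3LYP-D3(BJ)/def2-SVP, M06-2X/def2-TZVP//B3LYP-D3(BJ)/def2-SVP raises the barrier, counted from the minimum at the reactant end of the path, by 1.1 kcal/mol, both in electronic energy in the gas phase.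

The last single point has the basis set of the one before it. This single point places the saddle point at an 85.5 kcal/mol barrier in electronic energy above the minimum at the reactant end of the path at ωB97M-V/def2-TZVP//B3LYP-D3(BJ)/def2-SVP in the gas phase. For the whole step it yields a 34.5 kcal/mol reaction energy in electronic energy between the minima at the two ends of the path at ωB97M-V/def2-TZVP//B3LYP-D3(BJ)/def2-SVP in the gas phase. Set against B3LYP-D3(BJ)/def2-SVP, ωB97M-V/def2-TZVP//B3LYP-D3(BJ)/def2-SVP raises the barrier, counted from the minimum at the reactant end of the path, by 1.3 kcal/mol, both in electronic energy in the gas phase.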